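How high is the barrier for `COc1ccc([C:5](=[O:2])[Si:1](C)(C)C)cc1>>COc1ccc([C:5][O:2][Si:1](C)(C)C)cc1`, and how much does that number differ from one level of theory to another?

Let us begin with the bonds. Si1-O2 has to form and Si1-C5 has to break, and C5-O2 drops to a single bond. Now read the two sides slowly. On the left, C5 carries the ring, O2 and the silicon with its three methyl groups. On the right, C5 has two neighbours, the ring and O2, and the silicon with its three methyl groups is bonded to O2. The methoxy group stays on the ring on both sides.

The step drawn here, read from left to right, is a 1,2-shift of silicon from carbon to oxygen in an acylsilane.

That gives us three questions. How high does the saddle point of this shift stand above the reactant? How does the product stand against the reactant? And what do these two numbers come to at other levels, on the same structures?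

The saddle point and the minima on both sides were optimised at B3LYP-D3(BJ)/def2-SVP. Every other level below is a single point on those structures.

Start at the geometry's own level. Unless something else is named, an energy here is an electronic energy at B3LYP-D3(BJ)/def2-SVP in the gas phase, and a barrier is counted from the reactant at its lowest located minimum. For the climb from `COc1ccc(C(=O)[Si](C)(C)C)cc1` to the saddle point, the calculation gives a barrier in electronic energy above the reactant at its lowest located minimum at B3LYP-D3(BJ)/def2-SVP in the gas phase that comes to 34.1 kcal/mol. For the whole step to `COc1ccc([C]O[Si](C)(C)C)cc1`, the same calculation has a reaction energy of 27.6 kcal/mol in electronic energy between the separate, relaxed molecules of the two sides at B3LYP-D3(BJ)/def2-SVP in the gas phase.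

Now keep the structures and change the level. Two of the levels share a functional and differ in basis set, and we can take those as a pair. The opening single point of the pair yields a barrier in electronic energy above the reactant at its lowest located minimum at M06-2X/6-31G(d)//B3LYP-D3(BJ)/def2-SVP in the gas phase that comes to 29.9 kcal/mol. For the whole step it has a reaction energy of 24.4 kcal/mol in electronic energy between the separate, relaxed molecules of the two sides at M06-2X/6-31G(d)//B3LYP-D3(BJ)/def2-SVP in the gas phase. And what is the shift? Going from B3LYP-D3(BJ)/def2-SVP to M06-2X/6-31G(d)//B3LYP-D3(BJ)/def2-SVP, in electronic energy in the gas phase, lowers the barrier, counted from the reactant at its lowest located minimum, by 4.2 kcal/mol.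

On to the second member of the pair. This single point comes out with a barrier in electronic energy above the reactant at its lowest located minimum at M06-2X/def2-TZVP//B3LYP-D3(BJ)/def2-SVP in the gas phase that comes to 27.7 kcal/mol. Beside it stands a reaction energy of 20.6 kcal/mol in electronic energy between the separate, relaxed molecules of the two sides at M06-2X/def2-TZVP//B3LYP-D3(BJ)/def2-SVP in the gas phase. Going from B3LYP-D3(BJ)/def2-SVP to M06-2X/def2-TZVP//B3LYP-D3(BJ)/def2-SVP, in electronic energy in the gas phase, lowers the barrier, counted from the reactant at its lowest located minimum, by 6.4 kcal/mol.

A new functional comes next, on the basis set we have just used. Here the saddle point carries a barrier in electronic energy above the reactant at its lowest located minimum at PBE0-D3(BJ)/def2-TZVP//B3LYP-D3(BJ)/def2-SVP in the gas phase that comes to 29.7 kcal/mol. The step as a whole has a reaction energy of 25.8 kcal/mol in electronic energy between the separate, relaxed molecules of the two sides at PBE0-D3(BJ)/def2-TZVP//B3LYP-D3(BJ)/def2-SVP in the gas phase. Going from B3LYP-D3(BJ)/def2-SVP to PBE0-D3(BJ)/def2-TZVP//B3LYP-D3(BJ)/def2-SVP, in electronic energy in the gas phase, lowers the barrier, counted from the reactant at its lowest located minimum, by 4.4 kcal/mol.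

One level remains, with a functional and a basis set of its own. On the same saddle point it gives a barrier in electronic energy above the reactant at its lowest located minimum at ωB97X-D/6-311+G(d,p)//B3LYP-D3(BJ)/def2-SVP in the gas phase that comes to 34.1 kcal/mol. For the whole step we find a reaction energy of 27.1 kcal/mol in electronic energy between the separate, relaxed molecules of the two sides at ωB97X-D/6-311+G(d,p)//B3LYP-D3(BJ)/def2-SVP in the gas phase. Going from B3LYP-D3(BJ)/def2-SVP to ωB97X-D/6-311+G(d,p)//B3LYP-D3(BJ)/def2-SVP, in electronic energy in the gas phase, moves the barrier, counted from the reactant at its lowest located minimum, by 0.0 kcal/mol, which counts as about the same.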